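We start with what sits on the reacting atoms in the drawing on the board: `N#CC/[CH:5]=[CH:4]/[CH:2]=[CH:6]/CCC[CH:1]=[CH2:7]>>N#CC[C@@H:5]1[CH2:7][C@@H:1]2CCC[C@@H:6]2[CH:2]=[CH:4]1`. C5 stands at one end of the chain C5, C4, C2, C6 and carries a cyanomethyl group, with a saturated carbon between C5 and the cyano group. C4 and C2 carry only hydrogen. C6, at the other end of that chain, carries three methylene groups, and these lead to C1. C1 is joined to C7, a terminal methylene with no substituent.

As drawn, from left to right, this step is an intramolecular Diels-Alder reaction.

Two bonds form, C6-C1 and C5-C7. C2-C4 rises to a double bond, while C6-C2, C4-C5 and C1-C7 each drop to a single bond. The product as drawn holds a five-membered ring fused to a six-membered ring. On this path the ring fusion is cis.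

Let us set the calculation aside for a moment and retell how a forecaster read these drawings. The forecaster reasoned that the saturated carbon would insulate the cyano group from the reacting chain. It reasoned that the plain alkene would bring no activation either. The tether should help by holding the partners near each other, but folding it should cost something. The forecaster judged the barrier from these opposing effects. The forecaster argued that C6-C1 should change before C5-C7 because the tether would keep C6 and C1 close. It expected both bonds to form in one smooth stage with no intermediate. It also expected a central transition state.

Now we need conventions for the board. For the energies, unless something else is named, an energy here is an electronic energy at B3LYP-D3(BJ)/def2-SVP in the gas phase and a barrier is counted from the minimum at the reactant end of the path. Bond orders are Wiberg bond orders in the IAO basis.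

Let us look at C6-C1 and C5-C7 on the climb: 25% into the stretch of the path in which the bonds change, the electronic energy at B3LYP-D3(BJ)/def2-SVP in the gas phase stands at 15.0 kcal/mol above the minimum at the reactant end of the path; C6-C1 is 2.51 Å long (bond order 0.13), C5-C7 is 2.42 Å long (0.16).

Where does the transition state lie? The transition state comes at 45% of the stretch of the path in which the bonds change. The blind forecast that the transition state would be central does not hold: at the transition state the two forming bonds stand, on average, at 36% of their change in bond order; under 40% counts as early and over 60% as late, so it is early; the per cent of the stretch measures something else, the place on the way.

How high is the saddle point? The climb comes out as a barrier of 23.7 kcal/mol at ωB97M-V/def2-TZVP//B3LYP-D3(BJ)/def2-SVP in the gas phase, in electronic energy, above the minimum at the reactant end of the path. Beside it stands a barrier of 18.9 kcal/mol at B3LYP-D3(BJ)/def2-SVP in the gas phase, in electronic energy, above the minimum at the reactant end of the path. The blind forecast of 26.0 kcal/mol for the barrier in electronic energy above the minimum at the reactant end of the path at B3LYP-D3(BJ)/def2-SVP in the gas phase came out 7.1 kcal/mol too high.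

Do C6-C1 and C5-C7 change together or one after the other? C6-C1 is half changed at 56% of the stretch of the path in which the bonds change, and C5-C7 is half changed at 51% of that stretch. The blind forecast that C6-C1 would change before C5-C7 along the path has the numbers leaning against it: they put C5-C7 ahead, though not by enough on every measure for a firm call. As for the profile along the way, the forecast that the path would run in one stage holds: the path runs in one stage.

Now we read C6-C1 and C5-C7 once more: 73% into the stretch of the path in which the bonds change, the electronic energy at B3LYP-D3(BJ)/def2-SVP in the gas phase stands at 3.6 kcal/mol above the minimum at the reactant end of the path; C6-C1 is 2.01 Å long (bond order 0.73), C5-C7 is 1.88 Å long (0.82).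

From the point at 73% of that stretch the energy has 41.2 kcal/mol yet to fall to the minimum at the product end of the path. The calculation gives the step as a whole a -37.6 kcal/mol reaction energy at B3LYP-D3(BJ)/def2-SVP in the gas phase, in electronic energy, between the minima at the two ends of the path.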